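Let us begin with what stands on the board. The first reaction is `C[N+:2](=[CH2:3])[CH2-:9].CO[C:5](C)=[CH2:4]>>CO[C@@:5]1(C)[CH2:9][N:2](C)[CH2:3][CH2:4]1`. The dipole `[CH2:3]=[N+:2]([CH2-:9])C` has a methyl group on its middle atom N2 and a methylene end at each of C3 and C9. Its partner `[CH2:4]=[C:5](C)OC` has a methylene end at C4, while C5 bears a methoxy group and a methyl group. C3-C4 and C9-C5 form in this step, and N2-C3 and C4-C5 each drop to a single bond. The product `CO[C@]1(C)CCN(C)C1` has a ring of five atoms.

Now we make one change and draw the second reaction, `C/[N+:2]([CH2-:9])=[CH:3]/[C:1](C)=O.CO[C:5](C)=[CH2:4]>>CO[C@@:5]1(C)[CH2:9][N:2](C)[C@H:3]([C:1](C)=O)[CH2:4]1`. One hydrogen on C3 has given way to an acetyl group, with C1 as its carbonyl carbon. This group stands directly on an atom that gains a bond, and everything else on the board stays as it was.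

From the structures alone, one would expect the parent dipole to be very high in energy, and it should add to almost any alkene with little activation. The forecaster reasoned that the acetyl group would delocalise charge onto the carbonyl oxygen and temper the dipole. It reasoned that C3 would then carry the most negative character just where the nucleophilic C4 would have to bond, and it judged this a wrong match of polarity. The forecaster argued that forming C3-C4 should pull C3 out of conjugation with the carbonyl group, and that part of the stabilisation would have to be paid back at the transition state. The forecaster expected the hydrogen member to have the lower barrier, and it guessed a size for the gap between the two.

For our energies, the level is ωB97M-V/def2-TZVP//B3LYP-D3(BJ)/def2-SVP in the gas phase, the energies are given in electronic energy and a barrier is counted from the separated molecules, unless something else is named. The blind forecast that the hydrogen member would have the lower barrier holds: the barrier in electronic energy above the separated molecules at ωB97M-V/def2-TZVP//B3LYP-D3(BJ)/def2-SVP in the gas phase for the acetyl member, 13.6 kcal/mol, is higher than that for the hydrogen member, 6.7 kcal/mol. On the size of the gap, the blind forecast of 3.0 kcal/mol for the gap by which the hydrogen member would lie below the other, both barriers taken in electronic energy above the separated molecules at ωB97M-V/def2-TZVP//B3LYP-D3(BJ)/def2-SVP in the gas phase, came out 3.9 kcal/mol too small. Set side by side, the barrier in electronic energy above the separated molecules at ωB97M-V/def2-TZVP//B3LYP-D3(BJ)/def2-SVP in the gas phase of the acetyl member lies 6.9 kcal/mol above that of the hydrogen member. For comparison, the barrier in electronic energy above the separated molecules at B3LYP-D3(BJ)/def2-SVP in the gas phase for the hydrogen member, 2.7 kcal/mol, is lower than that for the acetyl member, 9.0 kcal/mol.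

Now we go to the two transition states and take the new bonds one at a time. Bond orders are Wiberg bond orders in the IAO basis, at B3LYP-D3(BJ)/def2-SVP. As for the place on the path, the transition state is early in both members.

The acetyl group stands on C3, and C3 gains a bond in this step. We turn to C3-C4. In the calculation, the share of its change in bond order that C3-C4 has made at the transition state of the hydrogen member, 27%, and that at the transition state of the acetyl member, 28%, are about the same. Then comes the other new bond, at the opposite end of the dipole. In the optimised structures, the share of its change in bond order that C9-C5 has made at the transition state of the hydrogen member, 25%, is smaller than that at the transition state of the acetyl member, 37%. Looking inside one member, at the transition state of the hydrogen member, C3-C4 and C9-C5 are about equally far along. Computed over both new bonds, the mean share of their change in bond order that the two forming bonds have made at the transition state of the acetyl member, 33%, is larger than that at the transition state of the hydrogen member, 26%.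

How evenly do the two new bonds change? The synchronicity at the transition state of the acetyl member, 0.85, is smaller than that at the transition state of the hydrogen member, 0.96.

And where does the step end? The reaction energy in electronic energy between the separate, relaxed molecules of the two sides at ωB97M-V/def2-TZVP//B3LYP-D3(BJ)/def2-SVP in the gas phase for the acetyl member, -50.0 kcal/mol, is higher than that for the hydrogen member, -67.7 kcal/mol.

Does the share of change in C9-C5 go along with the barrier here?

In this pair the lower barrier in electronic energy above the separated molecules at ωB97M-V/def2-TZVP//B3LYP-D3(BJ)/def2-SVP in the gas phase goes with the smaller share of its change in bond order that C9-C5 has made at the transition state.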